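`CC(C)/[CH:3]=[S+:2]/[O-:1].CNC(=O)[CH:6]=[CH2:4]>>CNC(=O)[C@@H:6]1[C@@H:3](C(C)C)[S:2][O:1][CH2:4]1` is the methylcarbamoyl member, `CC(C)/[CH:3]=[S+:2]/[O-:1].CN(C)C(=O)[CH:6]=[CH2:4]>>CC(C)[C@@H:3]1[S:2][O:1][CH2:4][C@H:6]1C(=O)N(C)C` the dimethylcarbamoyl member. The two reactions shown share their class: either one, taken from left to right as drawn, is a 1,3-dipolar cycloaddition of a sulfine (a thiocarbonyl oxide) to an alkene.

Same in both: the left-hand side has the sulfine `CC(C)/[CH:3]=[S+:2]/[O-:1]`, with an isopropyl group on C3, C3 double-bonded to S2, and O1 on S2. S2 carries the positive formal charge and O1 the negative one. The alkene partner has a methylene end, C4, double-bonded to C6, and C6 carries the carbamoyl group.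

Right-hand side in both: one neutral molecule, a five-membered ring running C3, S2, O1, C4, C6 and back to C3. Two bonds are new on that side: C3-C6 forms and O1-C4 closes the ring. C3-S2 drops to a single bond, and C6-C4 drops to a single bond. Both formal charges are gone.

The one changed group is the carbamoyl group on C6. The methylcarbamoyl member has a methyl group and a hydrogen on the amide nitrogen; the dimethylcarbamoyl member has two methyl groups there. On the left-hand side this group sits on C6, an alkene carbon whose bonds change. On the right-hand side it sits on that same atom, now a ring carbon next to C3 and C4. The nitrogen, where the two members differ, is further off: the carbonyl carbon stands between it and C6.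

Either member's reaction energy is a difference between the separate, relaxed molecules of the two sides: right-hand side less left-hand side; lower means further towards the negative; at 1.0 kcal/mol or less apart, two reaction energies are too close to call; gas phase and electronic energy are common to the four reaction energies; reactants and products keep the structures optimised at B3LYP-D3(BJ)/def2-SVP, at whichever level their energy is computed. At B3LYP-D3(BJ)/def2-SVP the reaction energy of the methylcarbamoyl member is -46.7 kcal/mol and that of the dimethylcarbamoyl member -45.3 kcal/mol: a difference of 1.4 kcal/mol, and the methylcarbamoyl member lies lower. For the reaction energy at ωB97M-V/def2-TZVP the calculation returns -37.1 kcal/mol for the methylcarbamoyl member and -36.6 kcal/mol for the dimethylcarbamoyl member; the two differ by 0.5 kcal/mol: too close to call. On paper, the dimethylcarbamoyl member's reaction forwards and the methylcarbamoyl member's backwards add up to an exchange, whose energy is the dimethylcarbamoyl member's reaction energy less the methylcarbamoyl member's. The step from B3LYP-D3(BJ)/def2-SVP to ωB97M-V/def2-TZVP changes the reaction energy of the methylcarbamoyl member by +9.6 kcal/mol and that of the dimethylcarbamoyl member by +8.7 kcal/mol; with its sign, the difference is +1.4 kcal/mol before and +0.5 kcal/mol after the change, 0.9 kcal/mol apart. For this class the count runs over 480 pairs, which draw on 376 reactions: one reaction energy shifts by 8.2 kcal/mol and a pair's difference by 0.8 kcal/mol (median sizes); in eight pairs out of ten the difference changes by 1.7 kcal/mol at most; for the 374 pairs that can be ranked at B3LYP-D3(BJ)/def2-SVP, the ranking at ωB97M-V/def2-TZVP is the same in 318, reversed in 3 and too close to call in 53; this pair is part of that count. Given a further pair from this class, carry the difference at B3LYP-D3(BJ)/def2-SVP over unchanged; eight times out of ten the difference at ωB97M-V/def2-TZVP lies within 1.7 kcal/mol of that; in 318 of the 374 ranked pairs the lower member stays the same; one reaction energy alone shifts by 8.2 kcal/mol in the median, at least double the 0.8 kcal/mol of a difference; whether either level is right in itself, these counts do not say. Carried over unchanged, this pair's difference would be off by 0.9 kcal/mol, within the 1.7 kcal/mol allowed; the methylcarbamoyl member lies lower at B3LYP-D3(BJ)/def2-SVP, while at ωB97M-V/def2-TZVP no lower member can be named.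

How often such an estimate holds was counted on some computed cases of the class; for further cases it may hold less often.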